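Which bonds have to be made and broken, and between which labelled atoms, in `C/[CH:7]=[CH:5]/C(=[OH+])[CH:4]=[CH2:6]>>C[C@H:7]1[CH2:6][CH+:4]C(O)=[CH:5]1`?

As drawn, from left to right, this step is a Nazarov cyclisation.

C6-C7 is the one bond that forms. The other changes are changes of order: C6-C4 drops to a single bond, C5-C7 drops to a single bond, the carbon-oxygen bond drops to a single bond, and the bond from the oxygen-bearing carbon to C5 rises to a double bond.

What is the reactant? It is a cation built on an open chain of five carbons, with a methyl group at one end of the chain. The middle carbon of the chain carries no label. It is double-bonded to an oxygen, and that oxygen holds one hydrogen and the formal positive charge. On one side of the middle carbon stands the C6-C4 double bond, and on the other side stands the C5-C7 double bond, which is drawn trans.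

What sits at the reacting atoms? C6 is a methylene end with two hydrogens. C7 lies at the opposite end of the chain and bears one hydrogen and the methyl group. C4 and C5 each bear one hydrogen, and each is bonded to the middle carbon. The two atoms that have to meet, C6 and C7, are therefore the two ends of the chain.

What is new in the product? A ring of five carbons, closed by C6-C7. C7 is now a stereocentre, with the configuration as drawn. C4 now carries the formal positive charge. The oxygen is a neutral hydroxyl group, and the carbon that bears it holds a double bond to C5.

B3LYP-D3(BJ)/def2-SVP, gas phase, for energies, geometries and harmonic frequencies alike; in this class one molecule passes through the saddle point, and both barriers count from the reactant at its lowest located minimum.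

Zero-point energy is what a molecule's vibrations keep at absolute zero; a barrier takes in its change from starting point to saddle point.

23.7 kcal/mol in electronic energy, 23.0 kcal/mol with zero-point energy: a correction of -0.7 kcal/mol.

In the 133 reactions counted for this class the median correction is -0.8 kcal/mol, four in five from -1.0 kcal/mol to -0.5 kcal/mol.

A margin of 0.3 kcal/mol around the electronic barrier less 0.8 kcal/mol took in at least four in five of these reactions: keep it for a further reaction.

23.7 kcal/mol less 0.8 kcal/mol leaves 22.9 kcal/mol; computed: 23.0 kcal/mol; the gap, 0.1 kcal/mol, lies inside the margin.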